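Which bonds have to be made and broken in `CC(C)c1ccc(/[C:5](=[N:3]\C)[N:6]=[N+:1]=[N-:4])cc1>>CC(C)c1ccc(-[c:5]2[n:3](C)[n:4][n:1][n:6]2)cc1`? One bond forms: N3-N4, between the imine nitrogen and the terminal nitrogen of the azide group. No bond breaks. The remaining changes are changes of order: N3-C5 and N1-N6 drop to single bonds, C5-N6 rises to a double bond, and N1-N4 changes its order by the computed bond orders.

What stands at the start of the step? In the open form, C5 carries the para-isopropylphenyl group, a double bond to N3 and a single bond to N6. N3 carries a methyl group. The azide chain runs from N6 through N1 to N4, with the formal plus charge on N1 and the formal minus charge on N4.

What stands at the end? The product `CC(C)c1ccc(-[c:5]2[n:6][n:1][n:4][n:3]2C)cc1` is a tetrazole, a five-membered ring of one carbon and four nitrogens. C5 keeps its aryl group and N3 keeps its methyl group, so the methyl group ends up on a ring nitrogen beside the carbon that bears the aryl group. The formal charges of the azide group are gone from the drawing.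

What kind of step is this, then? The new bond joins the two ends of the five-atom chain N3, C5, N6, N1, N4, so this is a ring closure within one molecule, and no atom enters or leaves.

How high is the pass from the open chain to the ring?

Each number in a solvent rests on single points at the gas-phase geometries, in electronic energy at B3LYP-D3(BJ)/def2-SVP, and is set against the gas phase; the barrier is counted from the minimum at the reactant end of the path; up to 0.5 kcal/mol counts as about the same. The calculation finds a barrier of 13.0 kcal/mol in the gas phase for the ring closure.

The conductor-like model lowers the barrier by 0.7 kcal/mol in acetonitrile and lowers it by 0.3 kcal/mol in toluene: the second counts as about the same as in the gas phase. SMD lowers the barrier by 1.3 kcal/mol in acetonitrile and lowers it by 1.0 kcal/mol in toluene. Between the conductor-like model and SMD the barrier differs most for toluene: by 0.7 kcal/mol, SMD's being the lower.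

Charges are IAO charges. The labelled atoms are C5, the carbon that bears the aryl group, N3, the nitrogen that bears the methyl group, and N6, N1 and N4, the three nitrogens of the azide group as drawn; at them N3-N4 forms, N3-C5 and N1-N6 drop to single bonds, C5-N6 rises to a double bond and N1-N4 changes its computed order. Signs aside, the labelled atoms bear 0.25 e less charge at the transition state than at the reactant end of the path. Of every 100 steps computed alike whose labelled atoms bear over 0.10 e less charge, signs aside, at the transition state, acetonitrile in the conductor-like model lowers the barrier in 31, leaves it about the same in 36 and raises it in 33: this step is one of the 31 with the lower barrier; in SMD acetonitrile lowers this step's barrier.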